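`[OH+]=C([C:2](C(F)(F)F)=[CH2:1])/[CH:3]=[CH:6]/C(F)(F)F`

Two trifluoromethyl groups sit on the reacting atoms of this reaction, one on C2 and one on C6: `[OH+]=C([C:2](C(F)(F)F)=[CH2:1])/[CH:3]=[CH:6]/C(F)(F)F>>OC1=[CH:3][C@H:6](C(F)(F)F)[CH2:1][C+:2]1C(F)(F)F`. As drawn, from left to right, this step is a Nazarov cyclisation.

The reactant is a protonated ketone. It carries one positive charge, drawn on the oxygen, and that oxygen bears one hydrogen. The carbonyl carbon has no label here and holds two arms. One arm starts at C2, which bears its trifluoromethyl group and is double-bonded to C1. C1 is a bare methylene end with two hydrogens and no other group. The other arm starts at C3, which bears one hydrogen and is double-bonded to C6. C6 bears one hydrogen and the second trifluoromethyl group, and the C3-C6 double bond is drawn trans. Read from end to end, the reactant has an open chain of five carbons, with C1 and C6 at its two ends and the carbonyl carbon in the middle.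

In this step, C1-C6 forms and joins the two ends of that chain. C1-C2 drops to a single bond. C3-C6 drops to a single bond. What is new in the product is a five-membered ring made up of carbon atoms alone. C6 is now a stereocentre in that ring, with its hydrogen and its trifluoromethyl group. The positive charge is drawn on C2, which keeps its trifluoromethyl group. The former carbonyl carbon now bears a hydroxyl group and is double-bonded to C3.

On geometries from B3LYP-D3(BJ)/def2-SVP throughout: electronic energies in the gas phase, with barriers from the reactant at its lowest located minimum. Between B3LYP-D3(BJ)/def2-SVP and B3LYP-D3(BJ)/def2-TZVP this step's barrier moves by -0.8 kcal/mol: from 24.4 kcal/mol to 23.6 kcal/mol. That move has a median of -0.4 kcal/mol in its class (73 steps computed alike) and runs from -1.4 kcal/mol to +0.2 kcal/mol in eight of ten: this step lies inside that span. Between B3LYP-D3(BJ)/def2-SVP and B3LYP-D3(BJ)/def2-TZVP the class's median move is small, -0.4 kcal/mol: on a next step of this class computed alike it is the allowance that counts: 1.0 kcal/mol around the barrier at B3LYP-D3(BJ)/def2-SVP with the median added, as in eight of ten or more of these steps. This step's own sum, 24.0 kcal/mol, misses its barrier at B3LYP-D3(BJ)/def2-TZVP by 0.4 kcal/mol: within the allowance; with nothing added the two barriers lie 0.8 kcal/mol apart; this step is itself among the 73 steps counted.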